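Which bonds have to be made and broken in `C[C:7](=[O:8])[CH:6]=[C:2]=[O:3].C/[CH:9]=[N:1]/c1ccccc1>>C[C:7]1=[CH:6][C:2](=[O:3])[N:1](c2ccccc2)[C@@H:9](C)[O:8]1`, reading from the atom labels, and what does the step come to?

The step drawn here, read from left to right, is a [4+2] cycloaddition of an alpha-oxoketene with an imine to a 2,3-dihydro-1,3-oxazin-4-one.

Two bonds have to be made, O8-C9 and C2-N1, and no pair of bonded atoms comes apart on the drawing. What the step gives up is double bonds, and the labels show where. Two molecules stand on the left and one on the right. The alpha-oxoketene `C[C:7](=[O:8])[CH:6]=[C:2]=[O:3]` is an open chain, with its ketone group at C7 and its ketene group running from C6 through C2 to O3. The imine `C/[CH:9]=[N:1]/c1ccccc1` has its double bond between C9 and N1. O8, the ketone oxygen, bonds to the imine carbon C9: O8-C9 forms. N1, the imine nitrogen, bonds to the ketene carbon C2: C2-N1 forms. The product `C[C:7]1=[CH:6][C:2](=[O:3])[N:1](c2ccccc2)[C@@H:9](C)[O:8]1` is one molecule built on a new six-membered ring. Inside that ring, O8-C7 drops to a single bond, C9-N1 drops to a single bond and C6-C2 drops to a single bond, while C7-C6 rises to a double bond. At the reacting atoms, C9 carries a methyl group and a hydrogen, N1 a phenyl group, and C7 a methyl group. C9 is a stereocentre in the product, drawn in one configuration.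

The level is B3LYP-D3(BJ)/def2-SVP in the gas phase, for geometries and harmonic frequencies too; a reaction energy here is the product side's energy less the reactant side's, taken between the separate, relaxed molecules of the two sides; in this class two molecules become one; 298.15 K, every species an ideal gas at 1 atm. This step's reaction energy: -38.7 kcal/mol in electronic energy, -17.8 kcal/mol in free energy; the correction is +20.9 kcal/mol. +16.6 kcal/mol is the entropy term by itself: two freely moving molecules have become one, which trades translation and rotation for vibration; the rest of the correction, +4.3 kcal/mol, is zero-point energy and thermal enthalpy. Over all 22,021 computed steps in which two molecules become one, whatever their class, none larger than 28 non-hydrogen atoms, the middle one of the corrections is +18.1 kcal/mol; four in five stay between +16.1 kcal/mol and +19.7 kcal/mol; so a step of no known class is estimated by its electronic reaction energy plus 18.1 kcal/mol, with 2.0 kcal/mol as the margin. The margin is too narrow for some kinds of joining, though, whose correction is only about 15 kcal/mol. Among 40 counted steps of this class the median correction is +20.2 kcal/mol; +19.5 kcal/mol to +21.1 kcal/mol holds four in five; this step lies inside that range. With the class known, add 20.2 kcal/mol to a further step's electronic reaction energy to get the one in free energy, with a margin of 0.9 kcal/mol (how far that range reaches from its median); the margins told here describe the correction's spread, not the reaction energy's accuracy. For this step the coarser estimate is -20.6 kcal/mol, the computed value -17.8 kcal/mol: 2.8 kcal/mol away, outside the coarser rule's margin of 2.0 kcal/mol. With the class known, -38.7 kcal/mol plus 20.2 kcal/mol comes to -18.5 kcal/mol, which leaves 0.7 kcal/mol to the computed -17.8 kcal/mol, inside the class's margin of 0.9 kcal/mol; the nearer estimate is the class's.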